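How hard is it to spin the dichlorophenyl ring on this pyrazole? The answer begins with the groups flanking that bond. Here is the molecule: `O=C(NC1CCCCC1)c1c[n:9][n:5](-[c:7]2[cH:1]cc(Cl)c[c:8]2[Cl:2])[c:3]1-[c:4]1ccc(Br)cc1`

The moving part is N5-C7, the bond from the pyrazole nitrogen to the phenyl ring. Of the four atoms beside the axis, C8 bears a chlorine, C1 bears a hydrogen, C3 bears an aryl ring and N9 is bare. The cyclohexyl amide sits on the far side of the pyrazole and stays out of this story. Both energies and geometries are those of OrbMol v2, which is a neural network potential. Now for the motion itself. No bond forms or breaks: this is the passage of two joined aromatic rings through a common plane. Going through the plane brings C3 past C1 and N9 past C8.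

The forecaster, shown only the drawing and the motion, noted that each ring had a loaded flank and a light flank. This passage paired large with small, which made it the easier of the flat passages, as the chlorine never had to pass the bromophenyl group. It still judged the passage costly: Cl2 came up against the lone pair on N9, and H1 pressed on the ipso carbon of the bromophenyl ring, which could turn away but could not leave. Some of that strain, it reasoned, could be relieved by splaying the angles at N5 and C7. Conjugation across the bond gained a little in the flat form and offset part of the cost, while the start lost its attractive offset contact between the neighbouring aryl faces. It settled on a moderate barrier, well above that of an unhindered aryl pyrazole and far below that of a doubly ortho-blocked biaryl. At the minimum it pictured the rings strongly twisted but not fully perpendicular.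

Here is what the calculation found, geometry first. At the start the angle between the two ring planes is about 70°, at the saddle point 2°, at the end about 80°. The guess for the twist at the start, 66°, lay about 4° too narrow. The dihedral angle C3-N5-C7-C8 measures -177° in the transition structure. On the edge where C3 faces C1, the closest contact at the saddle point is C4···H1 at 2.19 Å. Where N9 passes C8, the nearest approach is N9···Cl2 at 2.82 Å. The last geometric readings follow. At the start the angle C3-N5-C7 is 127°, at the saddle point 131°, at the end 127°, and N5-C7 is 1.42 Å at the start, 1.43 Å in the transition state and 1.42 Å at the end.

Next comes the energy. Barriers start from the starting minimum, in gas-phase electronic energy. The computation returns a climb of 12.3 kcal/mol to the saddle point. The barrier belongs to a single initial conformer. The end lies at 0.2 kcal/mol against the start, which counts as level. On the barrier the forecaster named 7.5 kcal/mol, which is 4.8 kcal/mol too low. The origin of these energies deserves a word. The potential was fitted to ωB97M-V with def2-TZVPD. Keep a limit in mind for your question. The passage with C3 facing C8 was not computed.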